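The groups at the reacting atoms can be read off the drawing: `COC(=O)Cc1cccc[n:8]1.C[C:9](=[O:6])[O:3][OH:4]>>COC(=O)Cc1cccc[n+:8]1[O-:4].C[C:9]([OH:6])=[O:3]`. The step drawn here, read from left to right, is an oxidation of a pyridine at nitrogen to its N-oxide by a peracid. N8 is the ring nitrogen of the pyridine, in a ring of six atoms where it is the one heteroatom. It carries no substituent of its own and has two ring carbons as neighbours. One of these bears hydrogen. The other bears a methylene group, and that methylene is joined to the carbonyl carbon of a methyl ester, whose carbon also carries a doubly bonded oxygen and a methoxy group. The second reactant is peracetic acid. Its C9 carries a methyl group, the doubly bonded O6 and the singly bonded O3. O3 is joined to O4, and O4 carries H4 at the end of the chain. N8 has no bond to oxygen in the reactants. N8-O4 forms and O4-O3 breaks: O4 passes from O3 to N8. In the same step O4-H4 breaks and H4-O6 forms: H4 passes from O4 to O6. O3-C9 rises to a double bond, and C9-O6 drops to a single bond. In the drawn pyridine product, N8 bears a formal positive charge and O4, now bonded to N8 alone, a formal negative charge. The product from the peracid is acetic acid. The barriers told here are electronic energies, all at B3LYP-D3(BJ)/def2-SVP; the geometries are those optimised in the gas phase, and a solvent model enters by single-point energies on them; every barrier is taken from the separated molecules. For this step a barrier of 6.0 kcal/mol in the gas phase stands beside one of 2.4 kcal/mol in a conductor-like polarizable continuum model of acetonitrile, a shift of -3.6 kcal/mol with the change of medium. Looking at all 56 counted steps of this class, the median of the shifts is -4.6 kcal/mol, and -5.3 kcal/mol to -3.6 kcal/mol is the span of eight in ten; this step belongs to those counted and lies at the upper edge of that span. Should a further step of the class come up, the class's rule gives that step's barrier in the conductor-like model of acetonitrile as the one in the gas phase less 4.6 kcal/mol, in most cases within 1.0 kcal/mol (so far does the span reach from its median); what the margin covers is the shift's spread among the counted steps, not a model's error. Worked through for this step, 6.0 kcal/mol less 4.6 kcal/mol equals 1.4 kcal/mol, while the conductor-like model of acetonitrile gives 2.4 kcal/mol; the gap, 1.0 kcal/mol, lies inside the margin; the barrier in the gas phase, left as it is, lies 3.6 kcal/mol from the value computed in the conductor-like model of acetonitrile.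

How often such an estimate holds was counted on some computed cases of the class; for further cases it may hold less often.

With the geometries unchanged, a better level, ωB97M-V/def2-TZVP, gives this step a gas-phase barrier of 19.1 kcal/mol.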